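In the five-membered ring of the reactant `C[C@H:6]1[C:9](Br)=[CH:2][CH2:3][S:8]1(=O)=O`, C6 carries a methyl group and one hydrogen, C9 carries bromine, C2 carries one hydrogen, C3 carries two hydrogens, and S8 carries two doubly bonded oxygens. The reaction as drawn is `C[C@H:6]1[C:9](Br)=[CH:2][CH2:3][S:8]1(=O)=O>>C/[CH:6]=[C:9](\Br)[CH:2]=[CH2:3].O=[S:8]=O`. As drawn, from left to right, this step is a cheletropic loss of sulfur dioxide from a 3-sulfolene to a diene.

The ring runs from S8 through C6, C9, C2 and C3 back to S8, and its one carbon-carbon double bond is C9-C2. Sulfur is therefore bonded to two carbons, C6 and C3, and each of these stands next to one carbon of that double bond: C6 next to C9, C3 next to C2. The two ends of the ring are differently substituted. C6 is a stereocentre with a methyl group, and its neighbour C9 holds the bromine, while C3 is a methylene group and its neighbour C2 holds only hydrogen. The methyl group and the bromine thus stand on adjacent ring carbons, and both lie on the same side of the ring double bond.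

Two bonds break in this step, C6-S8 and C3-S8, and no new bond between two atoms appears. S8 departs with both its oxygens as sulfur dioxide, `O=S=O`. C6-C9 rises to a double bond, C2-C3 rises to a double bond, and C9-C2 drops to a single bond. The open-chain diene `[CH2:3]=[CH:2]/[C:9](Br)=[CH:6]/C` has bromine on an inner carbon, C9, and a terminal methylene at C3; C6, a stereocentre in the ring, is now a double-bond carbon, and the drawn geometry places its methyl group on the same side of C6-C9 as the bromine.

In this class one molecule passes through the saddle point; level, geometries and harmonic frequencies: B3LYP-D3(BJ)/def2-SVP, gas phase; both barriers count from the reactant at its lowest located minimum. The energy that vibrations keep at absolute zero, the zero-point energy, differs between starting point and saddle point: that difference is added. The barrier goes from 19.4 kcal/mol in electronic energy to 17.3 kcal/mol with zero-point energy: by -2.1 kcal/mol. 488 reactions counted for the class: a median correction of -2.0 kcal/mol, four in five between -2.2 kcal/mol and -1.7 kcal/mol. A margin of 0.3 kcal/mol around the electronic barrier less 2.0 kcal/mol took in at least four in five of these reactions: keep it for a further reaction. Here: 19.4 kcal/mol less 2.0 kcal/mol leaves 17.4 kcal/mol, against 17.3 kcal/mol computed: 0.1 kcal/mol apart, inside the margin. On the same geometries the more reliable ωB97M-V/def2-TZVP gives this step an electronic barrier of 32.9 kcal/mol.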